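How high is the barrier of the step `c1csc([C:8]#[N+:1][O-:7])c1.CCN(C)[C:2]#[N:9]>>CCN(C)[c:2]1[o:7][n:1][c:8](-c2cccs2)[n:9]1` at each of three levels of theory, and what does each level give for the reaction energy?

The ring in which the bonds change holds five atoms at the saddle point: C8, N1 and O7 from `[O-:7][N+:1]#[C:8]c1cccs1`, and C2 and N9 from `CCN(C)[C:2]#[N:9]`. The step drawn here, read from left to right, is a 1,3-dipolar cycloaddition of a nitrile oxide to a cyano group. In the nitrile oxide, C8 carries the thiophene ring and is triply bonded to N1, which bears a formal positive charge, while O7 bears a formal negative charge. In the cyano compound, C2 is triply bonded to N9 and carries a nitrogen with an ethyl and a methyl group. Two bonds form, C8-N9 and O7-C2, and they close the product ring. That drawn ring has five members: two carbons, two nitrogens and one oxygen. There O7 stands between N1 and C2, and N9 stands between C8 and C2. The thiophene ring stays on C8, and the amino nitrogen stays on C2. C8-N1 and N9-C2, drawn as triple bonds on the left, appear as ring bonds on the right.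

The saddle point and the minima on both sides were optimised at B3LYP-D3(BJ)/def2-SVP. The levels ωB97M-V/def2-TZVP and ωB97X-D/def2-TZVP are single points on those structures. Three questions stay open. How high does the saddle point lie at the level of the optimisation? What do the two single-point levels give for that saddle point? How far does each of them stand from the level of the optimisation?

Here the level is B3LYP-D3(BJ)/def2-SVP in the gas phase, energies are told in electronic energy and a barrier is measured from the separated molecules, save where something else is named. The starting point is the level of the optimisation, where the calculation finds a barrier that comes to 7.4 kcal/mol above the separated molecules, in electronic energy at B3LYP-D3(BJ)/def2-SVP in the gas phase. The two sides of the step are separated there by a -64.3 kcal/mol reaction energy between the separate, relaxed molecules of the two sides, in electronic energy at B3LYP-D3(BJ)/def2-SVP in the gas phase.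

The first of the two single points brings a barrier that comes to 11.4 kcal/mol above the separated molecules, in electronic energy at ωB97M-V/def2-TZVP//B3LYP-D3(BJ)/def2-SVP in the gas phase. For the whole step it brings a -69.9 kcal/mol reaction energy between the separate, relaxed molecules of the two sides, in electronic energy at ωB97M-V/def2-TZVP//B3LYP-D3(BJ)/def2-SVP in the gas phase. From B3LYP-D3(BJ)/def2-SVP to ωB97M-V/def2-TZVP//B3LYP-D3(BJ)/def2-SVP the barrier, counted from the separated molecules, rises by 4.0 kcal/mol; both barriers are in electronic energy in the gas phase.

The second single point yields a barrier that comes to 14.7 kcal/mol above the separated molecules, in electronic energy at ωB97X-D/def2-TZVP//B3LYP-D3(BJ)/def2-SVP in the gas phase. For the whole step it yields a -65.5 kcal/mol reaction energy between the separate, relaxed molecules of the two sides, in electronic energy at ωB97X-D/def2-TZVP//B3LYP-D3(BJ)/def2-SVP in the gas phase. From B3LYP-D3(BJ)/def2-SVP to ωB97X-D/def2-TZVP//B3LYP-D3(BJ)/def2-SVP the barrier, counted from the separated molecules, rises by 7.3 kcal/mol; both barriers are in electronic energy in the gas phase.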